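`C[S@:6](=[O:7])[C@:9]1(c2cccnc2)CCC[CH2:1]1>>C[S:6][OH:7].c1cncc([C:9]2=[CH:1]CCC2)c1`

`CN(C)C(=O)[C@:9]1([S@@:6](C)=[O:7])CCC[CH2:1]1>>CN(C)C(=O)[C:9]1=[CH:1]CCC1.C[S:6][OH:7]`

Read from left to right, both reactions drawn here are of one class: each is a sulfoxide syn elimination. Common to the 3-pyridyl member and the dimethylcarbamoyl member is a saturated five-membered carbon ring that carries a methyl sulfoxide group. In each reactant, ring carbon C9 is bonded to sulfur S6, which bears a methyl group and oxygen O7. The ring neighbour C1 is a methylene carbon, and one of its hydrogens is H1. The same changes take place in both reactions: the H1-O7 bond forms, the H1-C1 bond breaks, the C9-S6 bond breaks, S6-O7 drops to a single bond, and C1-C9 rises to a double bond within the ring. The one group that differs stands on C9, an atom that gives up its bond to S6 and becomes one end of the new double bond. In the 3-pyridyl member, this group is a pyridine ring attached through a carbon two bonds away from the ring nitrogen. In the dimethylcarbamoyl member, it is a carbonyl group whose carbon is bonded to C9 and to a nitrogen carrying two methyl groups. Each reaction gives methanesulfenic acid, with S6 bonded to the methyl group and O7, and the former H1 on O7. The second product is a cyclopentene that keeps the varied group on C9. The numbers compared are electronic energies at B3LYP-D3(BJ)/def2-SVP; both members' barriers are counted from the reactant at its lowest located minimum; at 1.0 kcal/mol or less a gap counts as too close to call; no structure is optimised anew in the solvent model: the geometries are the gas-phase ones. In the gas phase one finds a barrier of 21.3 kcal/mol for the 3-pyridyl member and of 20.7 kcal/mol for the dimethylcarbamoyl member, a gap of 0.6 kcal/mol: too close to call. In a conductor-like polarizable continuum model of toluene, the 3-pyridyl member has a barrier of 22.3 kcal/mol and the dimethylcarbamoyl member one of 21.0 kcal/mol: the two lie 1.3 kcal/mol apart, and the dimethylcarbamoyl member has the lower barrier. Going from the gas phase to the conductor-like model of toluene, the barrier of the 3-pyridyl member moves by +1.0 kcal/mol, that of the dimethylcarbamoyl member by +0.3 kcal/mol; taken as the dimethylcarbamoyl member's barrier less the 3-pyridyl member's, the gap is -0.6 kcal/mol in the gas phase and -1.3 kcal/mol in the conductor-like model of toluene, a move of 0.7 kcal/mol. For the 74 pairs counted in this class, which 69 reactions make up, a gap moves by 0.3 kcal/mol in the median where a barrier moves by 1.0 kcal/mol (sizes alone), and by 0.8 kcal/mol or less in eight pairs of ten; where the gap is called in the gas phase, in 59 pairs, the order holds in the conductor-like model of toluene in 54, turns in none and is too close to call in 5; the count holds this pair too. Should a further pair of this class come up, the gap in the conductor-like model of toluene is estimated as the gap in the gas phase, plus or minus 0.8 kcal/mol in eight cases of ten; the barriers themselves move at least twice as far: 1.0 kcal/mol in the median against 0.3 kcal/mol; these numbers leave aside how near the continuum model comes to the truth. The gap of this pair moves by 0.7 kcal/mol, which lies within the 0.8 kcal/mol of eight in ten; the order of the two is too close to call in the gas phase and called in the conductor-like model of toluene, with the dimethylcarbamoyl member the lower.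

How often such an estimate holds was counted on some computed cases of the class; for further cases it may hold less often.

On the same geometries the more reliable ωB97M-V/def2-TZVP gives gas-phase barriers of 36.1 kcal/mol for the 3-pyridyl member and 33.5 kcal/mol for the dimethylcarbamoyl member. By those values the dimethylcarbamoyl member has the lower barrier.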